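Start with what sits on the reacting atoms, reading straight off the drawing: `FC(F)(F)/[CH:2]=[CH:5]/[CH:7]=[CH2:4].CN(C)C(=O)[C:1]#[CH:3]>>CN(C)C(=O)[C:1]1=[CH:3][CH2:4][CH:7]=[CH:5][C@H:2]1C(F)(F)F`. You see a trifluoromethyl group on C2, at one end of a four-carbon chain, and a dimethylamide carbonyl group on C1, at one end of an alkyne. The step drawn here, read from left to right, is a Diels-Alder reaction with an alkyne as the dienophile. Turning an acyl group about its bond to the alkyne carbon can give more than one saddle point, and only one of them is given here, so its barrier is not shown to be the lowest; a check of eight reactions of amide, aldehyde, trifluoromethyl ketone and diester alkynes (b3lyp-d3bj with def2-svp, up to five starts each) found two to four, the two lowest about the same in height on six, close on two.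

What are the two molecules? On the left stands a conjugated diene, with double bonds between C2 and C5 and between C7 and C4, linked by the single bond C7-C5. C2 bears one hydrogen beside its trifluoromethyl group, C5 and C7 bear one hydrogen each, and C4 is a methylene end. Beside it stands the alkyne: C3 bears one hydrogen, and C1 bears the carbonyl carbon of the amide, whose nitrogen carries two methyl groups.

Which bonds must change? Two bonds form. C4-C3 joins the methylene end to the hydrogen-bearing alkyne carbon, and C2-C1 joins the carbon with the trifluoromethyl group to the carbon with the amide. Around them the drawn bonds shift: C4-C7 drops to a single bond, C5-C2 drops to a single bond, C7-C5 rises to a double bond, and the triple bond C3-C1 drops to a double bond.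

What is new in the product? A six-membered carbon ring, closed by those two bonds. C2 is now a saturated ring carbon and a stereocentre, bearing one hydrogen and the trifluoromethyl group, right beside C1, which bears the amide on the ring double bond to C3. C4 is now a ring methylene.

Measured from the separated molecules, the two barriers share one level, B3LYP-D3(BJ)/def2-SVP, which also gave geometries and harmonic frequencies; each gas counts as ideal, 1 atm, 298.15 K; in this class two molecules meet at the saddle point. To the electronic barrier are added the changes in zero-point energy and thermal enthalpy and the entropy term, which is minus the temperature times the change in entropy. On this step a correction of +14.9 kcal/mol links the electronic barrier, 11.8 kcal/mol, to the barrier in free energy, 26.7 kcal/mol. Taken alone the entropy term amounts to +14.4 kcal/mol; joining two freely moving molecules into one unit at the saddle point trades translation and rotation for vibration. +13.5 kcal/mol is the median correction over 377 of the class's steps, and +11.9 kcal/mol to +15.3 kcal/mol holds four in five of them; the step told here lies inside that range. The rule to carry over: electronic barrier plus 13.5 kcal/mol gives the barrier in free energy, within 1.8 kcal/mol for at least four in five counted steps. Tried on this step: 11.8 kcal/mol and 13.5 kcal/mol add up to 25.3 kcal/mol; the calculation gives 26.7 kcal/mol: 1.4 kcal/mol off, inside the margin. B3LYP-D3(BJ)/def2-SVP puts this step's electronic barrier too low: on the same geometries ωB97M-V/def2-TZVP gives 19.6 kcal/mol.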